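`CC/[CH:7]=[N+:5](/C)[O-:9].C=CC[CH:2]=[CH2:6]`

The ring to keep in view has five reacting atoms: C7, N5 and O9 from the nitrone `CC/[CH:7]=[N+:5](/C)[O-:9]`, and C6 and C2 from `C=CC[CH:2]=[CH2:6]`. Whole step as drawn: `CC/[CH:7]=[N+:5](/C)[O-:9].C=CC[CH:2]=[CH2:6]>>C=CC[C@H:2]1[O:9][N:5](C)[C@H:7](CC)[CH2:6]1`. The step drawn here, read from left to right, is a 1,3-dipolar cycloaddition of a nitrone to an alkene.

Reading the drawing atom by atom. C7 carries the ethyl group and one hydrogen, and it is double-bonded to N5. N5 carries the methyl group and a formal positive charge. O9 is bonded to N5 and has a formal negative charge. On the other partner, C6 is the methylene end of a terminal double bond, and C2, the other end of that bond, carries the allyl group. The double bond inside the allyl group is drawn unchanged on both sides, so I leave it alone from here on.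

Two bonds form: C7-C6 and O9-C2. C7-N5 drops to a single bond, and C6-C2 drops to a single bond. Walking round the new ring in `C=CC[C@@H:2]1[CH2:6][C@@H:7](CC)[N:5](C)[O:9]1`: O9, N5, C7, C6, C2, and back to O9. The ethyl group stays on C7, the methyl group on N5 and the allyl group on C2. The transition state in the calculation is endo, with the allyl group as the reference group.

Three things to pin down on the path: the place of the transition state, the progress of the forming bonds there, and the height of the barrier.

Conventions for these notes: unless something else is named, barriers are counted from the complex of the two partners and given in electronic energy, in the gas phase, at B3LYP-D3(BJ)/def2-SVP. Charges are IAO charges and bond orders are Wiberg bond orders in the IAO basis.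

Now along the path, from the reactant end. The atoms to watch are C7 and C6, and O9 and C2. 1% into the stretch of the path in which the bonds change, the electronic energy at B3LYP-D3(BJ)/def2-SVP in the gas phase stands at 5.8 kcal/mol above the complex of the two partners; C7-C6 is 2.77 Å long (bond order 0.05), O9-C2 is 2.62 Å long (0.05).

Where does the transition state lie? 50% of the stretch of the path in which the bonds change lies before the transition state.

And how far have the two forming bonds come there? At the transition state the two forming bonds stand, on average, at 37% of their change in bond order; under 40% counts as early and over 60% as late, so it is early; the per cent of the stretch measures something else, the place on the way.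

How high is the climb? The calculation gives a barrier of 15.8 kcal/mol above the complex of the two partners, in electronic energy at B3LYP-D3(BJ)/def2-SVP in the gas phase. Beside it stands a barrier of 19.5 kcal/mol above the complex of the two partners, in electronic energy at ωB97M-V/def2-TZVP//B3LYP-D3(BJ)/def2-SVP in the gas phase.

The path runs in one stage.

Beyond the transition state, C7-C6 and O9-C2 are the bonds to look at again. 75% into the stretch of the path in which the bonds change, the electronic energy at B3LYP-D3(BJ)/def2-SVP in the gas phase stands at 4.7 kcal/mol above the complex of the two partners; C7-C6 is 1.83 Å long (bond order 0.79), O9-C2 is 1.90 Å long (0.64). The point at 75% of that stretch is not the path's end: its energy stands 29.4 kcal/mol above the minimum at the product end of the path. In the calculation, the step has a reaction energy that comes to -24.7 kcal/mol between the minima at the two ends of the path, in electronic energy at B3LYP-D3(BJ)/def2-SVP in the gas phase.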